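`O=[C:6]=[CH:1]Br.COC(C[CH:7]=[O:2])OC>>COC(C[C@@H:7]1[C@H:1](Br)[C:6](=O)[O:2]1)OC`

`O=[C:6]=[CH:1]F.COC(C[CH:7]=[O:2])OC>>COC(C[C@H:7]1[C@@H:1](F)[C:6](=O)[O:2]1)OC`

Each of the two reactions drawn here, read from left to right, is a [2+2] cycloaddition of a ketene with a carbonyl compound to a beta-lactone.

The bromo member and the fluoro member share the same carbonyl partner, an aldehyde: C7 carries a hydrogen, is double-bonded to O2, and is attached to a methylene group that leads on to a carbon bearing two methoxy groups. They also share the ketene skeleton, in which C6 is doubly bonded to its own oxygen and to C1, and C1 carries one hydrogen. In both reactions two bonds form: C1-C7 joins the terminal ketene carbon to the aldehyde carbon, and C6-O2 joins the central ketene carbon to the aldehyde oxygen. C1-C6 drops to a single bond and C7-O2 drops to a single bond, so these atoms stay joined. The one group that is changed is the halogen on C1: bromine in the bromo member, fluorine in the fluoro member. It sits directly on an atom that gains a bond, and it stays there in the product. Each product is a four-membered ring of C1, C6, O2 and C7: a beta-lactone with a carbonyl oxygen on C6, the halogen on C1 and the dimethoxy-bearing chain on C7.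

The energies in both media rest on the geometries optimised in the gas phase; gaps of 1.0 kcal/mol or less are left uncalled; the barriers are given in electronic energy, all of them at B3LYP-D3(BJ)/def2-SVP; a barrier means, for both members, the height above the separated molecules.

The barriers in the gas phase are 15.2 kcal/mol for the bromo member and 12.4 kcal/mol for the fluoro member: the fluoro member has the lower barrier, by 2.8 kcal/mol.

The bromo member's barrier stands at 15.6 kcal/mol and the fluoro member's at 12.2 kcal/mol in a conductor-like polarizable continuum model of toluene: the fluoro member has the lower barrier, by 3.4 kcal/mol.

From the gas phase to the conductor-like model of toluene the bromo member's barrier moves by +0.4 kcal/mol and the fluoro member's by -0.2 kcal/mol; the fluoro member's barrier less the bromo member's makes a gap of -2.8 kcal/mol before the change and of -3.4 kcal/mol after, a move of 0.6 kcal/mol.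

For the 458 pairs counted in this class, which 356 reactions make up, 0.5 kcal/mol is the median size of a barrier's move and 0.3 kcal/mol that of a gap's; eight of ten gaps move by 0.7 kcal/mol or less; of the 335 pairs whose gap is called in the gas phase, the order in the conductor-like model of toluene is the same in 318, the reverse in none and too close to call in 17; this pair is one of those counted.

When a further pair of the class is taken up, the gap in the conductor-like model of toluene is usually found within 0.7 kcal/mol of the gap in the gas phase; a barrier by itself moves by 0.5 kcal/mol in the median, more than a gap (0.3 kcal/mol) but less than twice as far; what is counted is what the change of medium does to a pair's gap, not the error of the continuum model.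

The gap of this pair moves by 0.6 kcal/mol, which lies within the 0.7 kcal/mol that covers eight cases of ten; and the order stands: the lower barrier is the fluoro member's in the gas phase and in the conductor-like model of toluene.

How often such an estimate holds was counted on some computed cases of the class; for further cases it may hold less often.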